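What the forecaster could see was the pair of structures, the bonds that change, the level of theory and the medium; what it could not see was any number from the calculation. The step as drawn is `F/[CH:4]=[CH:2]/[CH:3]=[CH2:6].C[C:9]#[C:8]C#N>>C[C:9]1=[C:8](C#N)[C@@H:4](F)[CH:2]=[CH:3][CH2:6]1`. The step drawn here, read from left to right, is a Diels-Alder reaction with an alkyne as the dienophile. Partner A is `[CH2:6]=[CH:3]/[CH:2]=[CH:4]/F`, which bears C2, C3, C4 and C6, and partner B is `C[C:9]#[C:8]C#N`, which bears C8 and C9. In partner A, C4 bears the fluorine and C6 is a methylene end; in partner B, C8 bears the cyano group and C9 the methyl group. Two bonds form, C6-C9 and C4-C8, and the product holds a six-membered ring. In the drawing, C2-C4 and C6-C3 each drop to a single bond, C3-C2 rises to a double bond, and the triple bond C9-C8 becomes a double bond.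

From these structures the forecaster reasoned that an alkyne should be a reluctant partner. It judged that the fluorine on C4 and the methyl group on C9 would hold the reaction back, with the cyano group on C8 as the one helping substituent. These handicaps were expected to show in the height of the barrier. The forecaster mistakenly thought that the cyano group should make C8 the more electrophilic end of the alkyne, when in fact it makes the far carbon, C9, the more electrophilic one. The unsubstituted end at C6 was thought to be a slightly better nucleophile, but the forecaster judged that the supposed polarisation from the cyano group should outweigh this. It also expected the methyl group to retard bond formation at C9. The forecaster concluded that C4-C8 should be the shorter forming bond at the transition state and C6-C9 the longer one. Finally, the forecaster concluded that the transition state should stand midway along the path and count as central.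

Turning to the computed path, the path has a single stage. Between the two partners, the gap from the HOMO of partner B to the LUMO of partner A at B3LYP-D3(BJ)/def2-SVP, 7.1 eV, is larger than the gap from the HOMO of partner A to the LUMO of partner B at B3LYP-D3(BJ)/def2-SVP, 5.3 eV.

How far apart do the reacting carbons stand at the saddle point? The optimised structure has a C6-C9 distance of 2.16 Å at the transition state. The forecast of 2.36 Å for C6-C9 came out 0.20 Å too long. The other new bond comes in with a C4-C8 distance of 2.47 Å. The forecast of 2.15 Å for C4-C8 came out 0.32 Å too short. For comparison, the finished ring has a C6-C9 distance of 1.50 Å at the product end of the path and a C4-C8 distance of 1.51 Å.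

Distances alone leave open how far the bonding has moved. Throughout this discussion, by bond order is meant the Wiberg bond order in the IAO basis, by charge the IAO charge, at B3LYP-D3(BJ)/def2-SVP. The two new bonds carry a bond order of 0.36 for C6-C9 at the transition state and a bond order of 0.20 for C4-C8. Along the carbon chain of partner A, the transition state has a bond order of 1.32 for C3-C2, a bond order of 1.52 for C6-C3 and a bond order of 1.54 for C2-C4. The alkyne bond of partner B stands at a bond order of 2.31 for C9-C8. The pair of new bonds shows a synchronicity of 0.73 at the transition state. C6-C9 has covered 35% of the way to its product bond order at the transition state, and C4-C8 has covered 20% of the way to its product bond order. On average the two forming bonds stand at 27% of their change in bond order. The blind forecast that the transition state would be central does not hold: the transition state is early.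

What remains is the energy of the step. The setting, unless another is named: electronic energy, ωB97M-V/def2-TZVP//B3LYP-D3(BJ)/def2-SVP, the gas phase, with a barrier measured from the separated molecules. Between the two ends of the step the calculation places a -63.8 kcal/mol reaction energy at ωB97M-V/def2-TZVP//B3LYP-D3(BJ)/def2-SVP in the gas phase, in electronic energy, between the separate, relaxed molecules of the two sides. Two continuum treatments give a view of the surroundings. Going from the gas phase to the SMD (solvation model based on density) continuum model of toluene at B3LYP-D3(BJ)/def2-SVP, in electronic energy, moves the barrier, counted from the separated molecules, by 0.0 kcal/mol: the two values count as about the same. Going from the gas phase to the SMD (solvation model based on density) continuum model of acetonitrile at B3LYP-D3(BJ)/def2-SVP, in electronic energy, lowers the barrier, counted from the separated molecules, by 1.3 kcal/mol. How high, then, is the barrier across the functionals? With the saddle point and the minima on both sides kept as optimised at B3LYP-D3(BJ)/def2-SVP, the barrier in electronic energy above the separated molecules in the gas phase comes to 17.1 kcal/mol at B3LYP-D3(BJ)/def2-SVP, 24.1 kcal/mol at B3LYP/6-31G(d), 21.4 kcal/mol at M06-2X/6-311+G(d,p), 15.7 kcal/mol at PBE0-D3(BJ)/def2-SVP and 23.0 kcal/mol at ωB97M-V/def2-TZVP. The blind forecast of 25.5 kcal/mol for the barrier in electronic energy above the separated molecules at ωB97M-V/def2-TZVP//B3LYP-D3(BJ)/def2-SVP in the gas phase came out 2.5 kcal/mol too high.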